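`C[C:2](=[CH2:1])[CH-:9][N+:8](c1ccoc1)=[CH2:7]`

C7-C1, C2-C1, N8-C7 and C9-C2 are the bonds to look at in `C[C:2](=[CH2:1])[CH-:9][N+:8](c1ccoc1)=[CH2:7]>>C[C:2]1=[CH:9][N:8](c2ccoc2)[CH2:7][CH2:1]1`.

As drawn, from left to right, this step is a 1,5-electrocyclisation of a C-vinyl azomethine ylide.

What is the molecule on the left? It is an open chain with two opposite formal charges. C9 carries the negative charge, and N8 carries the positive charge along with a double bond to C7, a methylene end. C2 has a double bond to C1, a second methylene end.

What is the molecule on the right? It is a neutral five-membered ring made up of C1, C2, C9, N8 and C7, with one carbon-carbon double bond in the ring and no formal charge anywhere.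

Which bonds differ between the two sides? C7-C1 forms, joining the two methylene ends, and this new bond closes the ring. No bond breaks. N8-C7 drops to a single bond, and C2-C1 drops to a single bond. C9-C2 rises to a double bond.

What sits at the reacting atoms? C2 bears a methyl group. N8 bears a furan ring, bound through a carbon that has no bond to the ring oxygen. C1 and C7 carry two hydrogens each, and C9 carries one.

Both reaction energies are taken between the reactant and the product, each at its lowest located minimum, the reactant side's energy being taken off the product side's; in this class one molecule becomes another; a single level serves throughout, B3LYP-D3(BJ)/def2-SVP in the gas phase, for geometries and harmonic frequencies too; each species counts as an ideal gas at 1 atm, 298.15 K. In electronic energy the reaction energy is -44.8 kcal/mol, in free energy -42.7 kcal/mol: this step's correction comes to +2.1 kcal/mol. By itself the entropy term is +0.8 kcal/mol: no molecule is gained or lost, so little free motion is traded for vibration or back; the remaining +1.3 kcal/mol of the correction comes from zero-point energy and thermal enthalpy. Over all 14,077 computed steps in which one molecule becomes another, whatever their class, none larger than 26 non-hydrogen atoms, the corrections have their median at 0.0 kcal/mol; -1.7 kcal/mol to +2.8 kcal/mol holds four in five; for a step whose class is not counted, that gives: the electronic reaction energy as it stands, margin 2.8 kcal/mol. For the 124 steps counted in this class alone the correction has a median of +2.7 kcal/mol and spans +2.1 kcal/mol to +3.2 kcal/mol in four cases of five; this step lies at the lower end of that range. To estimate the reaction energy in free energy of a further step of this class, add 2.7 kcal/mol to its electronic reaction energy and allow 0.6 kcal/mol (how far that range reaches from its median); what the margin covers is the correction's spread, not the error of a reaction energy. Worked on this step, the rule by the count of molecules keeps -44.8 kcal/mol; computed: -42.7 kcal/mol; 2.1 kcal/mol apart, inside the count's margin of 2.8 kcal/mol. The class's rule on this step: -44.8 kcal/mol plus 2.7 kcal/mol gives -42.1 kcal/mol, 0.6 kcal/mol from the computed -42.7 kcal/mol, inside the class's margin of 0.6 kcal/mol; the nearer estimate is the class's.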